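The question asks how high the barrier of the step `CO[C:6]1=[N:5][C@H:1](c2ccc(Cl)cc2)[CH2:8]1>>CO[C:6](/[N:5]=[CH:1]/c1ccc(Cl)cc1)=[CH2:8]` is, and which kind of energy and which starting point that figure stands for.

The reactant contains a four-membered ring. C6 bears the methoxy group and is double-bonded to N5. C1 bears the chlorophenyl group and one hydrogen, and C8 is a methylene group that links C1 to C6. In the step, C8-C1 breaks, C8-C6 rises to a double bond, N5-C1 rises to a double bond, and C6-N5 drops to a single bond. The product is an open chain: C6 keeps the methoxy group and carries C8 as a terminal methylene, while C1 stands at the far end of the chain with its chlorophenyl group.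

The step drawn here, read from left to right, is a four-electron ring opening of a 1-azetine.

The forecaster reasoned that the small ring would give back part of its energy at the saddle point. It expected the chlorophenyl group on C1 and the methoxy group on C6 to help the opening. The forecaster thought the ring nitrogen would make the opening cheaper than in an all-carbon ring. The forecaster expected the release of the small ring and a conjugated chain from the chlorophenyl ring into the new double bond at C6 to make the step downhill.

What follows is electronic energy at ωB97M-V/def2-TZVP on geometries from B3LYP-D3(BJ)/def2-SVP in the gas phase wherever nothing else is named, with each barrier counted from the reactant at its lowest located minimum. The calculation arrives at a 33.7 kcal/mol barrier in electronic energy above the reactant at its lowest located minimum at ωB97M-V/def2-TZVP//B3LYP-D3(BJ)/def2-SVP in the gas phase. As to the height of this climb, the blind forecast of 28.0 kcal/mol for the barrier in electronic energy above the reactant at its lowest located minimum at ωB97M-V/def2-TZVP//B3LYP-D3(BJ)/def2-SVP in the gas phase lies 5.7 kcal/mol under the calculated value.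

Zero-point energy is the vibrational energy that a molecule retains even in its lowest vibrational state. Including it gives a 32.0 kcal/mol barrier in electronic energy with zero-point energy above the reactant at its lowest located minimum at ωB97M-V/def2-TZVP//B3LYP-D3(BJ)/def2-SVP in the gas phase. Next in line comes a 31.9 kcal/mol barrier in enthalpy above the reactant at its lowest located minimum at ωB97M-V/def2-TZVP//B3LYP-D3(BJ)/def2-SVP in the gas phase. Then comes a 32.5 kcal/mol barrier in free energy (harmonic, 1 atm) above the reactant at its lowest located minimum at ωB97M-V/def2-TZVP//B3LYP-D3(BJ)/def2-SVP in the gas phase. The separate treatment of the low modes brings a 32.2 kcal/mol barrier in free energy (low modes after Grimme, 1 atm) above the reactant at its lowest located minimum at ωB97M-V/def2-TZVP//B3LYP-D3(BJ)/def2-SVP in the gas phase. At the other standard state stand a 32.5 kcal/mol barrier in free energy (harmonic, 1 M) above the reactant at its lowest located minimum at ωB97M-V/def2-TZVP//B3LYP-D3(BJ)/def2-SVP in the gas phase and a 32.2 kcal/mol barrier in free energy (low modes after Grimme, 1 M) above the reactant at its lowest located minimum at ωB97M-V/def2-TZVP//B3LYP-D3(BJ)/def2-SVP in the gas phase.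

A barrier can also start from the minimum that the path itself reaches at its reactant end. That count yields a 33.7 kcal/mol barrier in electronic energy above the minimum at the reactant end of the path at ωB97M-V/def2-TZVP//B3LYP-D3(BJ)/def2-SVP in the gas phase.

What remains is where the step leads. The path ends with a reaction energy of 4.8 kcal/mol in electronic energy between the minima at the two ends of the path at ωB97M-V/def2-TZVP//B3LYP-D3(BJ)/def2-SVP in the gas phase. Beside it stands a reaction energy of -1.9 kcal/mol in electronic energy between the minima at the two ends of the path at B3LYP-D3(BJ)/def2-SVP in the gas phase. The final figure is a reaction energy of 1.1 kcal/mol in electronic energy between the separate, relaxed molecules of the two sides at ωB97M-V/def2-TZVP//B3LYP-D3(BJ)/def2-SVP in the gas phase. The blind forecast of -18.0 kcal/mol for the reaction energy in electronic energy between the separate, relaxed molecules of the two sides at ωB97M-V/def2-TZVP//B3LYP-D3(BJ)/def2-SVP in the gas phase lies 19.1 kcal/mol under the calculated value.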